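`C[S@@+:5]([CH2:1][CH:7]=[CH2:9])[CH-:6]c1cc(F)cc(F)c1`

On the sulfur S5 of the reactant `C[S@@+:5]([CH2:1][CH:7]=[CH2:9])[CH-:6]c1cc(F)cc(F)c1` sit three groups: a methyl group, an allyl group bonded through its methylene carbon C1, and the carbon C6. C6 bears one hydrogen, a formal negative charge and a phenyl ring with two fluorine atoms, both meta to the ring carbon bonded to C6. S5 bears the formal positive charge, so the reactant is neutral overall, and S5 is drawn with a defined configuration. In the allyl group C1 is joined to C7, a carbon with one hydrogen, and C7 is joined by a double bond to the terminal methylene carbon C9.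

What is the whole change as drawn? The step reads `C[S@@+:5]([CH2:1][CH:7]=[CH2:9])[CH-:6]c1cc(F)cc(F)c1>>C[S:5][C@@H:6](c1cc(F)cc(F)c1)[CH2:9][CH:7]=[CH2:1]`. As drawn, from left to right, this step is a [2,3]-sigmatropic rearrangement of an allylic sulfonium or ammonium ylide.

Which atoms meet? The chain of the reactant runs from C6 through S5, C1 and C7 to C9, and its two ends are the carbons that join: the bond C9-C6 forms.

Which bonds give way? C1-S5 breaks, and C9-C7 drops to a single bond, while C7-C1 rises to a double bond. S5 keeps its methyl group and its bond to C6, and the fluorinated ring takes no part in the change.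

What is new in the product? In `C[S:5][C@@H:6](c1cc(F)cc(F)c1)[CH2:9][CH:7]=[CH2:1]` C6 bears the carbon C9 beside the sulfur, its hydrogen and the fluorinated ring, and the defined configuration now stands at C6. The double bond lies at the chain end, between C7 and C1, and neither S5 nor C6 carries a formal charge.

The geometries come from B3LYP-D3(BJ)/def2-SVP; the barriers, electronic energies in the gas phase, count from the reactant at its lowest located minimum. At B3LYP-D3(BJ)/def2-SVP this step's barrier is 2.9 kcal/mol, at B3LYP-D3(BJ)/def2-TZVP 3.9 kcal/mol: a move by +1.0 kcal/mol. Among the 31 steps of its class computed alike the median move is +1.7 kcal/mol; between -0.1 kcal/mol and +2.3 kcal/mol lie eight of ten: this step lies inside that span. A next step of this class computed alike: its barrier at B3LYP-D3(BJ)/def2-SVP plus the class's median, give or take 1.8 kcal/mol, is what to expect at B3LYP-D3(BJ)/def2-TZVP: it held in eight of ten or more of these steps. For this step too the sum came within the allowance: 4.6 kcal/mol, 0.7 kcal/mol from its barrier at B3LYP-D3(BJ)/def2-TZVP; with nothing added the two barriers lie 1.0 kcal/mol apart; this step is one of the 31 steps counted.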